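In `Fc1cc(F)cc([C@H:4]([CH:9]=[CH2:8])[O:3][C:7](C(Cl)(Cl)Cl)=[NH:2])c1>>Fc1cc(F)cc(/[CH:4]=[CH:9]\[CH2:8][NH:2][C:7](C(Cl)(Cl)Cl)=[O:3])c1`, N2-C8 forms. O3-C4 breaks in the same step. The step drawn here, read from left to right, is a [3,3]-sigmatropic rearrangement of an allylic imidate to an amide (the Overman type).

In the reactant, C4 is a stereocentre that bears one hydrogen, O3, C9 and a phenyl ring with fluorine at both meta positions. C9 and C8 make up the vinyl group on C4, and C8 is its terminal methylene end. O3 links C4 to C7. C7 carries a trichloromethyl group and a double bond to N2, and N2 bears one hydrogen.

In the product, N2 is an amide nitrogen bonded to C7 and C8, and O3 is the carbonyl oxygen on C7. C7-O3 rises to a double bond and N2-C7 drops to a single bond. At the carbon end of the chain, C9-C8 drops to a single bond and C4-C9 rises to a double bond. This double bond is drawn Z: the fluorinated ring on C4 and C8 on C9 stand on the same side. C4 is an alkene carbon in the product, with its stereocentre gone, and C8 is a methylene group between N2 and C9. At the saddle point the reacting atoms N2, C7, O3, C4, C9 and C8 form a ring of six atoms, and its shape is a chair.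

Barriers are told in electronic energy, at B3LYP-D3(BJ)/def2-SVP; the zero of every barrier is the reactant at its lowest located minimum; every structure stays as optimised in the gas phase; a solvent model changes the energy alone. In the gas phase this step's barrier is 27.9 kcal/mol; in a conductor-like polarizable continuum model of acetonitrile it is 26.1 kcal/mol, and the shift is -1.8 kcal/mol. Among the steps counted for the class, 395 in all, the median of the shifts is -1.9 kcal/mol, and -3.3 kcal/mol to -0.4 kcal/mol is the span of eight in ten; this step, itself counted, lies within that span. Turning to a further step of this class, the barrier in the conductor-like model of acetonitrile is estimated as the one in the gas phase less 1.9 kcal/mol; that estimate has a margin of 1.5 kcal/mol, the span's greatest distance from the median; what the margin covers is the shift's spread among the counted steps, not a model's error; more than half of the median shift is margin here (1.5 kcal/mol of 1.9 kcal/mol): the direction carries to a further step, the size much less so. With this step's own numbers the rule reads 27.9 kcal/mol less 1.9 kcal/mol, or 26.0 kcal/mol; the barrier computed in the conductor-like model of acetonitrile is 26.1 kcal/mol; the two lie 0.1 kcal/mol apart, inside the margin; the barrier in the gas phase, left as it is, lies 1.8 kcal/mol from the value computed in the conductor-like model of acetonitrile. With the geometries unchanged, a better level, ωB97M-V/def2-TZVP, gives this step a gas-phase barrier of 35.8 kcal/mol.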